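The first thought on seeing the structures goes to the five-membered ring and what it must give up: `C[C:6]1=[C:4](c2ccccc2)[N:9](C)[C:5](=[O:8])[C:1]1=O>>C[C:6](/[C:4](c1ccccc1)=[N:9]/C)=[C:1]=O.[C-:5]#[O+:8]`. As drawn, from left to right, this step is a loss of carbon monoxide from a pyrrole-2,3-dione to an imidoylketene. The ring holds C1, C5, N9, C4 and C6, with the phenyl group on C4 and methyl groups on C6 and N9. C5 bears O8 and is bonded in the ring to N9 and C1. As drawn, N9-C5 and C5-C1 both break, and C5 leaves with O8 as carbon monoxide. N9-C4 rises to a double bond, C1-C6 rises to a double bond, C5-O8 rises to a triple bond, and C6-C4 drops to a single bond.

What has to be known about the two breaking bonds? The forecaster reasoned that the link between two carbonyl carbons would be the weak one. It expected C5-C1 to stretch far beyond N9-C5. The forecaster argued that the nitrogen lone pair would strengthen the amide bond N9-C5. That bond should stretch only moderately at the transition state. The forecaster judged that breaking an amide bond and a carbon-carbon bond together would be costly. The forecaster concluded that the transition state would stand centrally, neither reactant-like nor product-like.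

Each of these claims can be tested, but is there a genuine saddle point to test them on? The optimised structure has a single imaginary frequency of 215i cm-1. How far does the amide bond stretch to reach it? The path takes this bond from an N9-C5 distance of 1.39 Å at the reactant end of the path to an N9-C5 distance of 2.10 Å at the transition state. The forecast of 1.72 Å for N9-C5 was 0.38 Å too short. The same question goes to the bond between the two carbonyl carbons, which runs from a C5-C1 distance of 1.56 Å at the reactant end of the path to a C5-C1 distance of 2.30 Å at the transition state. The forecast of 2.15 Å for C5-C1 was 0.15 Å too short, which counts as a hit. Which motion carries the reaction coordinate? Of the stretching of the two breaking bonds in the imaginary mode, C5-C1 makes up 62%.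

Distances alone leave open how much of each bond survives, so a second measure is needed. By bond order is meant the Wiberg bond order in the IAO basis, by charge the IAO charge, at B3LYP-D3(BJ)/def2-SVP. For the two breaking bonds, the bond order of N9-C5 at the transition state, 0.31, is larger than that of C5-C1, 0.22. What of the frame that stays behind? The saddle point shows a bond order of 1.68 for N9-C4 at the transition state, a bond order of 1.50 for C1-C6 and a bond order of 1.13 for C6-C4. The carbon monoxide fragment has a bond order of 2.32 for C5-O8. And the leaving carbon itself? C5 carries a charge of 0.37 e on C5 at the reactant end of the path, and then a charge of 0.17 e on C5 at the transition state.

Where on the path does this structure stand? On average the two breaking bonds stand at 74% of their change in bond order. The calculation also yields a synchronicity of 1.00 at the transition state. Along the path the bonds change in one stage. The blind forecast that the transition state would be central does not hold: this is a late transition state.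

Only the energy remains to be asked about. What follows is free energy (low modes after Grimme, 1 atm) at ωB97M-V/def2-TZVP on geometries from B3LYP-D3(BJ)/def2-SVP in the gas phase wherever nothing else is named, with each barrier counted from the minimum at the reactant end of the path. What separates the two ends of the step? The calculation arrives at a 25.8 kcal/mol reaction energy in free energy (low modes after Grimme, 1 atm) between the minima at the two ends of the path at ωB97M-V/def2-TZVP//B3LYP-D3(BJ)/def2-SVP in the gas phase. And how high is the pass between them? The climb comes out as a barrier in free energy (low modes after Grimme, 1 atm) above the minimum at the reactant end of the path at ωB97M-V/def2-TZVP//B3LYP-D3(BJ)/def2-SVP in the gas phase that comes to 43.5 kcal/mol. The blind forecast of 33.0 kcal/mol for the barrier in free energy (low modes after Grimme, 1 atm) above the minimum at the reactant end of the path at ωB97M-V/def2-TZVP//B3LYP-D3(BJ)/def2-SVP in the gas phase was 10.5 kcal/mol too low.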